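How high is the barrier of this step? Start from the drawing, a copper complex passing over to a copper alkyl: `[Cu:1]<-1(<-[CH:3](=[CH2:5]1)CSc1c(-c2ccccc2)c(c2ccc(cc2o1)OC)=O)([B:4]1OC(C)(C(O1)(C)C)C)<-[P:2](C)(C)c1ccccc1>>[Cu:1](<-[P:2](C)(C)c1ccccc1)[C@@H:3](CSc1oc2c(ccc(OC)c2)c(=O)c1-c1ccccc1)[CH2:5][B:4]1OC(C(C)(C)O1)(C)C`. What happens here is the shift of a boryl group from copper to the end carbon of a bound alkene. On Cu1 sit a pinacol boryl group, held through B4, and an alkene, held side-on through C3 and C5. The ligands of Cu1 at the start include dimethylphenylphosphine. C5 is the terminal carbon of that alkene, and C3 carries a methylene tied through sulfur to a methoxy phenylchromone. As drawn, C5-B4 forms while Cu1-B4 and Cu1-C5 break. The origin of both geometries and energies is the neural network potential OrbMol v2; OrbMol v2 approximates ωB97M-V/def2-TZVPD, and a small network trained at this level on like steps corrected energies and geometries alike. The drawing set the direction of addition, the calculation did not find it, and the direction that puts Cu1 on C5 is not told here. No other reactive group of the molecule was tested. All three points were calculated as singlets.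

The forecaster had the structures, the type of step, the method and a remark on the start, and no number. The forecaster read the boryl group as a very strong donor, high in energy, whose boron kept an empty orbital within reach of the alkene. It reasoned that B4 would attack the unhindered terminal C5 in a concerted, nearly planar migration, leaving C3 on copper as a secondary alkyl. It judged that the electron-withdrawing, sulfur-linked methylene on C3 would help stabilise carbon bound to copper and trim the barrier a little, although the unconjugated alkene lacked the strong activation of an aryl alkene. It expected the small phosphine to add little strain and the pinacol ring to cost a little in turning to present its empty orbital. It placed the saddle early to middling, with the copper-boron bond stretched only moderately while B4 was already engaging C5. It reasoned that trading a weak side-on hold and a copper-boron bond for strong carbon-boron and copper-carbon sigma bonds would release plenty of energy, with nearby sulfur or the carbonyl perhaps adding slight contact.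

Gas-phase electronic energy is meant, measured from the first minimum. The answer to the opening question is a saddle point 14.7 kcal/mol above the start. The barrier belongs to one initial conformer. For the barrier the guess stood at 11.0 kcal/mol, 3.7 kcal/mol too low. Counted from the start, the final form is 19.6 kcal/mol lower. The guess for the end minus the start, -22.0 kcal/mol, was 2.4 kcal/mol too low.

The geometry follows the migrating boryl group first. Cu1-B4 is 2.04 Å in the first minimum and 2.05 Å in the transition structure. The guess of 2.18 Å for Cu1-B4 at the transition state came out 0.13 Å too long. No length is given for C5-B4 in the transition structure, where the method is less certain. In the second minimum C5-B4 stands at 1.55 Å. The alkene carbons come next. In the first minimum Cu1-C5 is 2.06 Å, at the saddle point 2.00 Å, in the second minimum 3.06 Å. In the first minimum Cu1-C3 is 2.10 Å, at the transition state 2.00 Å, in the second minimum 1.97 Å. In the first minimum C3-C5 is 1.38 Å, at the saddle point 1.48 Å, in the second minimum 1.55 Å. In the drawn product C3 is a stereocentre held by Cu1, with the boryl group now on C5. The phosphine stays on the metal throughout. Cu1-P2 goes from 2.25 Å in the first minimum to 2.18 Å in the transition state and to 2.23 Å in the second minimum. The earlier and later steps of the cycle were left out.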